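Which bonds have to be made and broken in `C[c:7]1[n:9]o[c:5](CO)[cH:8]1>>C[C:7]1=[CH:8][C:5]2(CO)O[N:9]12`, and what barrier does this step have in two kinds of calculation?

The class of this step gathers steps that start from one molecule, drawn from two public data sets and recomputed alike, in each of which, as here, a carbon-nitrogen bond forms, an aromatic carbon-carbon bond becomes a double bond, an aromatic carbon-carbon bond becomes a single bond, an aromatic carbon-nitrogen bond becomes a single bond, an aromatic carbon-oxygen bond becomes a single bond and an aromatic nitrogen-oxygen bond becomes a single bond. Of a structure only the changing bonds, and which of them have an atom in common, decide on membership; 10 non-hydrogen atoms is the largest member's size.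

One bond has to be made: C5-N9 forms, across the ring. None is broken outright; three bonds of the ring change their order. C5-C8 drops to a single bond, C7-N9 drops to a single bond, and C7-C8 rises to a double bond. The reactant is an isoxazole: a five-membered aromatic ring of C5, C8, C7, N9 and one oxygen, with that oxygen lying between C5 and N9. C7 carries a methyl group, C5 carries a hydroxymethyl group, C8 carries the ring's one hydrogen, and N9 bears no substituent. The product has two new rings that share the new C5-N9 bond: a three-membered ring of C5, N9 and the oxygen, and a four-membered ring of C5, C8, C7 and N9. C5 now bears four neighbours: the oxygen, N9, C8 and the hydroxymethyl group. N9 now bears C5, C7 and the oxygen.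

On geometries from B3LYP-D3(BJ)/def2-SVP throughout: electronic energies in the gas phase, with barriers from the minimum at the reactant end of the path. The barrier of this step: 92.3 kcal/mol at M06-2X/def2-TZVP; 90.5 kcal/mol at ωB97M-V/def2-TZVP; the move, -1.8 kcal/mol. Among the 33 steps of its class computed alike the median move is -1.3 kcal/mol; between -1.9 kcal/mol and -1.1 kcal/mol lie eight of ten: this step lies inside that span. A next step of this class computed alike: its barrier at M06-2X/def2-TZVP plus the class's median, give or take 0.6 kcal/mol, is what to expect at ωB97M-V/def2-TZVP: it held in eight of ten or more of these steps. If nothing is added, this step's barrier at M06-2X/def2-TZVP is 1.8 kcal/mol off the one at ωB97M-V/def2-TZVP; with the median added the sum reads 91.0 kcal/mol and misses by 0.5 kcal/mol: within the allowance. This step is one of the 33 steps counted.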